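Bonds to make and break in `C[BH-:6](C)[O+:4]=[C:5](C)c1ccoc1>>C[B:6](C)[O:4][C@H:5](C)c1ccoc1`: H6-C5 forms, B6-H6 breaks. The step drawn here, read from left to right, is a hydride shift from boron to carbon in the Lewis adduct of a borane and a carbonyl compound.

Left side: one molecule carrying two formal charges of opposite sign, minus on B6 and plus on O4. B6 is a four-coordinate boron there, holding two methyl groups along with H6. O4 is the oxygen of a ketone, joined to C5 by a double bond. C5 has three substituents at this stage: O4, a methyl group and a furan ring. The ring is attached through a carbon that is not adjacent to the ring oxygen.

Right side: again one molecule, a borinic ester with no formal charge on any atom. The atoms on the two sides are the same, so the two species are isomers. B6 has lost H6 and is three-coordinate. C5-O4 drops to a single bond. C5 now carries four different groups, the former H6 among them, and the drawing gives this new stereocentre one definite configuration.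

Energies, geometries and harmonic frequencies alike come from B3LYP-D3(BJ)/def2-SVP, gas phase; both reaction energies are taken between the reactant and the product, each at its lowest located minimum, the reactant side's energy being taken off the product side's; throughout this class one molecule becomes another. This step's reaction energy: -36.1 kcal/mol in electronic energy, -34.0 kcal/mol with zero-point energy; the correction is +2.1 kcal/mol. The correction is a change in zero-point energy, the energy that every vibration keeps even at absolute zero: no molecule is gained or lost here, so the correction reflects stiffer or softer vibrations, not more or fewer of them. Leaving the class aside and counting all 14,077 computed steps in which one molecule becomes another, none larger than 26 non-hydrogen atoms, 0.0 kcal/mol is the median correction, and from -0.9 kcal/mol to +1.8 kcal/mol lie four in five; without a class to go by, the estimate is the electronic reaction energy itself, give or take 1.8 kcal/mol. Narrowed to this class (253 counted steps) the median correction is +2.6 kcal/mol and four in five fall between +2.1 kcal/mol and +2.8 kcal/mol; the step told here stands at the lower end of that range. For a further step of the class: add 2.6 kcal/mol to its electronic reaction energy to obtain the one with zero-point energy; margin 0.5 kcal/mol (how far that range reaches from its median); what the margin covers is the correction's spread, not the error of a reaction energy. Worked on this step, the rule by the count of molecules keeps -36.1 kcal/mol; computed: -34.0 kcal/mol; 2.1 kcal/mol apart, outside the count's margin of 1.8 kcal/mol. By the class's rule the estimate is -36.1 kcal/mol plus 2.6 kcal/mol, or -33.5 kcal/mol: a gap of 0.5 kcal/mol to the computed -34.0 kcal/mol, inside that rule's margin of 0.5 kcal/mol; of the two the class's rule lands nearer.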